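`O=[C:11]1[C@@H:4]2[C:1](c3ccccc3)=[CH:7][C@H:3]([O:5]1)[C:10](CO)=[CH:8]2`

Start with the drawing. Bridgehead C4 holds the lactone carbonyl carbon C11 and is bonded to C1, which bears the phenyl group. Bridgehead C3 holds the ring oxygen O5 and is bonded to C10, which bears the hydroxymethyl group. Three bridges link C3 and C4: one runs through C7 and C1, one through C10 and C8, and one through O5 and C11. The drawn double bonds are C1-C7 and C8-C10, and each bridgehead carries one hydrogen. So both substituted alkene carbons stand right beside the atoms that will react.

The step as drawn: `O=[C:11]1[C@@H:4]2[C:1](c3ccccc3)=[CH:7][C@H:3]([O:5]1)[C:10](CO)=[CH:8]2>>O=[C:11]=[O:5].OC[c:10]1[cH:3][cH:7][c:1](-c2ccccc2)[cH:4][cH:8]1`.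

As drawn, from left to right, this step is a retro-Diels-Alder loss of carbon dioxide from the bicyclic adduct of a 2-pyrone and an alkyne.

Two bonds break, C4-C11 and C3-O5. The lactone bridge leaves as carbon dioxide, with C11 keeping both its oxygens. The atoms C1, C7, C3, C10, C8 and C4 stay behind as a benzene ring, with the phenyl and hydroxymethyl groups opposite each other.

The forecaster reasoned that the growing benzene ring should stabilise the saddle point. It expected the phenyl and hydroxymethyl groups to ease the barrier slightly. The forecaster reasoned that the step should release a great deal of energy because a full benzene ring would form and carbon dioxide would leave as a very stable small molecule.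

Now the height of the climb. Energies are given in electronic energy at ωB97M-V/def2-TZVP//B3LYP-D3(BJ)/def2-SVP in the gas phase, unless something else is named, and a barrier is counted from the reactant at its lowest located minimum. The calculation gives a 19.4 kcal/mol barrier in electronic energy above the reactant at its lowest located minimum at ωB97M-V/def2-TZVP//B3LYP-D3(BJ)/def2-SVP in the gas phase. The blind forecast of 27.0 kcal/mol for the barrier in electronic energy above the reactant at its lowest located minimum at ωB97M-V/def2-TZVP//B3LYP-D3(BJ)/def2-SVP in the gas phase lies 7.6 kcal/mol over the calculated value.

The path also has a starting point of its own, and the count from there comes to a 19.0 kcal/mol barrier in electronic energy above the minimum at the reactant end of the path at ωB97M-V/def2-TZVP//B3LYP-D3(BJ)/def2-SVP in the gas phase.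

Next, the same geometries with other methods. The barrier in electronic energy above the reactant at its lowest located minimum in the gas phase, always with the saddle point and the minima on both sides as optimised at B3LYP-D3(BJ)/def2-SVP, comes to 14.3 kcal/mol at B3LYP-D3(BJ)/def2-SVP, 13.3 kcal/mol at B3LYP-D3(BJ)/6-31G(d), 19.8 kcal/mol at M06-2X/6-311+G(d,p), 19.9 kcal/mol at ωB97X-D/def2-SVP and 19.4 kcal/mol at ωB97M-V/def2-TZVP. Each one can be set against the level that produced the geometries. For the smaller basis set, going from B3LYP-D3(BJ)/def2-SVP to B3LYP-D3(BJ)/6-31G(d)//B3LYP-D3(BJ)/def2-SVP, in electronic energy in the gas phase, moves the barrier, counted from the reactant at its lowest located minimum, by 1.0 kcal/mol, which counts as about the same. Then the two other functionals: going from B3LYP-D3(BJ)/def2-SVP to M06-2X/6-311+G(d,p)//B3LYP-D3(BJ)/def2-SVP, in electronic energy in the gas phase, raises the barrier, counted from the reactant at its lowest located minimum, by 5.5 kcal/mol. The remaining comparison is this one: going from B3LYP-D3(BJ)/def2-SVP to ωB97X-D/def2-SVP//B3LYP-D3(BJ)/def2-SVP, in electronic energy in the gas phase, raises the barrier, counted from the reactant at its lowest located minimum, by 5.6 kcal/mol.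

Solvent comes at the end of the list, with acetonitrile up now. Going from the gas phase to a conductor-like polarizable continuum model of acetonitrile at B3LYP-D3(BJ)/def2-SVP, in electronic energy, lowers the barrier, counted from the reactant at its lowest located minimum, by 1.1 kcal/mol. The second acetonitrile model belongs beside it: going from the gas phase to the SMD (solvation model based on density) continuum model of acetonitrile at B3LYP-D3(BJ)/def2-SVP, in electronic energy, moves the barrier, counted from the reactant at its lowest located minimum, by 0.9 kcal/mol, which counts as about the same. Then toluene, with the same two models. Going from the gas phase to a conductor-like polarizable continuum model of toluene at B3LYP-D3(BJ)/def2-SVP, in electronic energy, moves the barrier, counted from the reactant at its lowest located minimum, by 0.6 kcal/mol, which counts as about the same. For the other toluene model, going from the gas phase to the SMD (solvation model based on density) continuum model of toluene at B3LYP-D3(BJ)/def2-SVP, in electronic energy, moves the barrier, counted from the reactant at its lowest located minimum, by 0.4 kcal/mol, which counts as about the same.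

Where the step leads. The path ends on a -46.3 kcal/mol reaction energy in electronic energy between the minima at the two ends of the path at ωB97M-V/def2-TZVP//B3LYP-D3(BJ)/def2-SVP in the gas phase. The same path also has a -52.2 kcal/mol reaction energy in electronic energy between the minima at the two ends of the path at B3LYP-D3(BJ)/def2-SVP in the gas phase. The step also comes with a -41.1 kcal/mol reaction energy in electronic energy between the separate, relaxed molecules of the two sides at ωB97M-V/def2-TZVP//B3LYP-D3(BJ)/def2-SVP in the gas phase. The blind forecast of -45.0 kcal/mol for the reaction energy in electronic energy between the separate, relaxed molecules of the two sides at ωB97M-V/def2-TZVP//B3LYP-D3(BJ)/def2-SVP in the gas phase lies 3.9 kcal/mol under the calculated value.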